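`COC(=O)[CH:3]=[N+:9]=[N-:6].C[C:5]([N+](=O)[O-])=[CH2:1]`

Study notes, starting with the groups at the reacting atoms. C3 carries one hydrogen and a methyl ester group, with the ester's carbonyl carbon bonded straight to it. C5 carries a methyl group and a nitro group, and its neighbour C1 is a methylene end with two hydrogens. The reaction as drawn: `COC(=O)[CH:3]=[N+:9]=[N-:6].C[C:5]([N+](=O)[O-])=[CH2:1]>>COC(=O)[C@@H:3]1[N:9]=[N:6][C@:5](C)([N+](=O)[O-])[CH2:1]1`. The step drawn here, read from left to right, is a 1,3-dipolar cycloaddition of a diazo compound to an alkene.

The left-hand molecule is methyl diazoacetate: a chain C3, N9, N6, with a double bond from C3 to N9 and another from N9 to N6, a formal plus charge on N9 and a formal minus charge on N6. The right-hand molecule is a propene with a nitro group on its middle carbon: C5 is that carbon, double-bonded to C1, and the methyl group is the third carbon of the propene. The nitro group has formal charges of its own, plus on nitrogen and minus on one oxygen, and it keeps them across the arrow.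

Two bonds form: C3-C1 joins the diazo carbon to the methylene end, and N6-C5 joins the terminal nitrogen to the carbon that bears the nitro group. C3-N9 drops to a single bond, and C1-C5 drops to a single bond. The two nitrogens are drawn doubly bonded on both sides of the arrow. New in the product is a five-membered ring holding that nitrogen-nitrogen double bond, with the diazo charges gone. C3 now bears its hydrogen, the ester group and the ring bonds, and C5 bears the methyl group, the nitro group and the ring bonds; each is a stereocentre as drawn.

Gas phase, electronic energies, barriers from the separated molecules; the geometries come from B3LYP-D3(BJ)/def2-SVP. +3.8 kcal/mol: by so much this step's barrier moves from B3LYP-D3(BJ)/def2-SVP, 9.4 kcal/mol, to B3LYP-D3(BJ)/def2-TZVP, 13.2 kcal/mol. That move has a median of +2.9 kcal/mol in its class (633 steps computed alike) and runs from +2.1 kcal/mol to +4.3 kcal/mol in eight of ten: this step lies inside that span. What to allow for on a next step of this class computed alike: 1.4 kcal/mol around the barrier at B3LYP-D3(BJ)/def2-SVP with the class's median added, as in eight of ten or more of these steps. On this step itself 9.4 kcal/mol with the median added gives 12.3 kcal/mol, 0.9 kcal/mol from the 13.2 kcal/mol at B3LYP-D3(BJ)/def2-TZVP: within that allowance.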